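`O=[S:5]1(=O)[CH2:8][CH:4]=[CH:6][C:1](C2CCC2)=[CH:9][CH2:10]1`

Two methylene carbons, C8 and C10, flank the sulfur S5, which bears two oxygens, in the step `O=[S:5]1(=O)[CH2:8][CH:4]=[CH:6][C:1](C2CCC2)=[CH:9][CH2:10]1>>O=[S:5]=O.C1CC(/[C:1](=[CH:6]/[CH:4]=[CH2:8])[CH:9]=[CH2:10])C1`.

As drawn, from left to right, this step is a cheletropic loss of sulfur dioxide from a 2,7-dihydrothiepine 1,1-dioxide to a hexa-1,3,5-triene whose middle double bond is cis along the chain.

What stands on the left side? One molecule: a seven-membered ring of six carbons and one sulfur, with two double bonds in the ring, C4-C6 and C1-C9. A cyclobutyl group stands on C1. One carbon, C9, separates C1 from C10, and two carbons, C6 and C4, separate C1 from C8.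

What stands on the right side? Two molecules: sulfur dioxide, made up of S5 and its two oxygens, and an open chain of six carbons with C8 and C10 as its ends.

Which bonds are gone? C8-S5 breaks and C10-S5 breaks, and the ring opens at S5.

Which bonds are new on the product side? No bond forms between atoms that were unbonded on the left. C8-C4 rises to a double bond, C6-C1 rises to a double bond, and C9-C10 rises to a double bond. C4-C6 drops to a single bond, and C1-C9 drops to a single bond.

Everything here is at B3LYP-D3(BJ)/def2-SVP in the gas phase, the geometries and harmonic frequencies too; the class is one in which one molecule becomes two; each reaction energy is the difference between the separate, relaxed molecules of the two sides: what the product side has, less what the reactant side has; each species counts as an ideal gas at 1 atm, 298.15 K.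

The electronic reaction energy of this step, 13.1 kcal/mol, becomes -4.4 kcal/mol in free energy: the correction amounts to -17.5 kcal/mol.

The entropy term alone comes to -14.8 kcal/mol: two molecules move and turn freely where one did, and what was vibration is now free motion; the rest of the correction, -2.7 kcal/mol, is zero-point energy and thermal enthalpy.

Class aside, over 8,144 computed steps in which one molecule becomes two, none larger than 24 non-hydrogen atoms, -15.1 kcal/mol is the median correction, and from -17.1 kcal/mol to -13.3 kcal/mol lie four in five; for a similar step of a class not counted here: take 15.1 kcal/mol off its electronic reaction energy; margin 2.0 kcal/mol. The margin is too narrow for some kinds of splitting, though, which take off about 18 kcal/mol.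

In this one class 137 steps are counted: median correction -18.0 kcal/mol, four fifths of them between -18.7 kcal/mol and -17.6 kcal/mol; the step told here stands over that range.

With the class known, take 18.0 kcal/mol off a further step's electronic reaction energy to get the one in free energy, with a margin of 0.7 kcal/mol (how far that range reaches from its median); such a margin covers the correction alone and says nothing of how accurate either reaction energy is.

Worked on this step, the rule by the count of molecules gives -2.0 kcal/mol; computed: -4.4 kcal/mol; 2.4 kcal/mol apart, outside the count's margin of 2.0 kcal/mol.

The class's rule, worked likewise: 13.1 kcal/mol less 18.0 kcal/mol gives -4.9 kcal/mol, 0.5 kcal/mol from the computed -4.4 kcal/mol, inside the class's margin of 0.7 kcal/mol; of the two the class's rule lands nearer; a step beyond the end of the class's range that lies nearer the median can still lie inside the class's margin, which is that range's longer side. B3LYP-D3(BJ)/def2-SVP puts this step's electronic reaction energy too low: on the same geometries ωB97M-V/def2-TZVP gives +21.6 kcal/mol. In free energy that makes +4.1 kcal/mol, which is uphill, not downhill.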